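`c1(NC(=O)C2(CC2)C(Nc2ccc(cc2)F)=O)cc(c(Oc2[c:5]([c:7](ncc2)[NH:1][C:8]([CH2:4]Cl)=[O:3])[NH2:6])cc1)F`

Begin at the end with the fluorophenyl ring and walk through its amide to the cyclopropane carbon, which carries a second amide. That second nitrogen leads to a fluorinated benzene ring, then through an ether oxygen to a pyridine ring. On the pyridine, C5 holds an amino group with H6, and its neighbour C7, beside the ring nitrogen, holds N1. N1 carries H1 and the carbonyl carbon C8, and C8 holds O3 and the chloromethyl carbon C4. The moving part is C8-N1. The motion is a turn about the carbon-nitrogen bond in an N-aryl amide.

The forecaster saw the kind of step, the drawing and a short note on the start, and no number. It judged the start especially comfortable in the gas phase, with H6 able to reach O3 and H1 lying near the chlorine in a weak contact. The end form gave up both contacts and pressed the ring against C4, so the forecaster added the usual penalty for an anilide to the cost of the lost contacts and called the step clearly uphill. For the barrier it looked to the lost donation from the nitrogen lone pair into the carbonyl, which the chloromethyl group made more demanding, while the pyridine competed somewhat for that pair and the amino group fed the ring. Adding the lost contacts, it placed the saddle point slightly above that of a simple anilide. With the overlap gone there, it took C8-N1 to stretch to an ordinary single-bond length for an amide carbon and nitrogen.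

The neural network potential OrbMol v2 yielded both energies and geometries. The side of O3 is held by C7 at the start and by H1 at the end. The torsion O3-C8-N1-H1 is about 170° at the start, 64° at the saddle point and about 15° at the end. The measure is gas-phase electronic energy, from the starting minimum. The path passes through a saddle point 18.2 kcal/mol above the start. The path started from a single starting conformer. On the barrier the forecaster offered 18.0 kcal/mol, which is 0.2 kcal/mol too low. The end lies 9.0 kcal/mol above the start, which leaves a barrier of 9.2 kcal/mol for the way back. The forecast of 6.5 kcal/mol for the end minus the start turned out 2.5 kcal/mol too low.

At the transition state C8-N1 stands at 1.44 Å; it is 1.35 Å at the start and 1.37 Å at the end. The guess of 1.43 Å for the axis at the transition state ended up 0.01 Å too short. C8-C4 stays at 1.52 Å throughout. The total of the bond angles around N1 goes from 357° at the start to about 340° at the transition state and to 359° at the end. Just one of the two ways over the top was followed. At the saddle point both groups on N1 lean toward O3, one on each face of the carbonyl plane. At the start the torsion angle O3-C8-N1-C7 is about 10°, at the transition state -64°, at the end about -175°. The distance H6···O3 goes from 1.9 Å at the start to 3.8 Å in the transition state and to 4.6 Å at the end. C7-N1 turns as well on the way, and at the start the tilt about C7-N1, counted from flat, is about 50°, at the saddle point about 40°, at the end about 45°. OrbMol v2 approximates ωB97M-V/def2-TZVPD.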